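Notes, starting from the drawing: `CCC[C:3]#[N+:2][N-:7][C:8](c1ccccc1)=[O:9]>>CCC[c:3]1[n:2][n:7][c:8](-c2ccccc2)[o:9]1`. A propyl chain sits on C3, and a phenyl ring sits on C8. C3 carries a triple bond to N2, N2 has the formal plus charge, and its neighbour N7 has the formal minus charge. N7 is bonded to C8, and C8 carries the carbonyl oxygen O9. C3 and O9 are the two ends of this chain, and they are joined in the product, so a ring closes. The product ring has five members.

As drawn, from left to right, this step is a ring closure of an N-acyl nitrile imine to a 1,3,4-oxadiazole.

One bond forms, C3-O9, and no bond breaks as drawn. C8-O9 drops to a single bond, and N7-C8 rises to a double bond. C3-N2 is drawn triple on the left and stands as a double bond in the ring on the right.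

A note for what comes: by bond order is meant the Wiberg bond order in the IAO basis, by charge the IAO charge, at B3LYP-D3(BJ)/def2-SVP. Things to settle: how long is C3-O9 at the transition state, and how far has it come? Where do N7-C8, C3-N2 and C8-O9 stand at that point? How do the charges on C3 and O9 move? How high is the barrier, and where does the step end?

Geometry now. The calculation has C3-O9 at 2.32 Å at the transition state, and the new bond finishes as C3-O9 at 1.36 Å at the product end of the path. In bond order, the saddle point shows C3-O9 with a bond order of 0.21 at the transition state, and C3-O9 has made 16% of its change in bond order. Along the rest of the chain, the computed structure has N7-C8 with a bond order of 1.23, C3-N2 with a bond order of 2.26 and C8-O9 with a bond order of 1.58. The saddle point is early, and the path runs in one stage.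

On to the two ends of the new bond. The charges begin with C3 with a charge of 0.10 e at the reactant end of the path and O9 with a charge of -0.50 e. Their counterparts are C3 with a charge of 0.18 e at the transition state and O9 with a charge of -0.48 e.

Energy is the remaining question. Energies are given in electronic energy with zero-point energy at ωB97M-V/def2-TZVP//B3LYP-D3(BJ)/def2-SVP in the gas phase, unless something else is named, and a barrier is counted from the minimum at the reactant end of the path. The climb comes out as a 5.1 kcal/mol barrier in electronic energy with zero-point energy above the minimum at the reactant end of the path at ωB97M-V/def2-TZVP//B3LYP-D3(BJ)/def2-SVP in the gas phase. The step closes with a reaction energy of -36.6 kcal/mol in electronic energy with zero-point energy between the minima at the two ends of the path at ωB97M-V/def2-TZVP//B3LYP-D3(BJ)/def2-SVP in the gas phase.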